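`Clc1ccccc1[C:4](/[CH:3]=[CH:9]\[CH:2]=[CH2:6])=[CH2:8]>>Clc1ccccc1[C:4]1=[CH:3][CH:9]=[CH:2][CH2:6][CH2:8]1`

`c1ccc(O[C:4](/[CH:3]=[CH:9]\[CH:2]=[CH2:6])=[CH2:8])cc1>>c1ccc(O[C:4]2=[CH:3][CH:9]=[CH:2][CH2:6][CH2:8]2)cc1`

The two reactions shown share their class: either one, taken from left to right as drawn, is a 6 pi electrocyclic ring closure.

The 2-chlorophenyl member and the phenoxy member run along the same chain of six carbon atoms: C8, C4, C3, C9, C2 and C6. The left-hand side of each is this chain, open, with its two methylene ends C6 and C8 unconnected and with three double bonds. The right-hand side of each is a six-membered ring of the same atoms, with two double bonds. C6-C8 forms and closes the ring. C4-C8, C9-C3 and C2-C6 each drop to a single bond, and C3-C4 and C2-C9 each rise to a double bond.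

The one group that is changed stands on C4, on both sides of each reaction. C4 is itself an atom whose bonds change, and it is bonded to C8, one end of the new bond. In the 2-chlorophenyl member, a carbon of the 2-chlorophenyl ring is bonded directly to C4, and the chlorine stands on the adjacent ring carbon. In the phenoxy member, the oxygen of the phenoxy group is bonded directly to C4, and the phenyl ring is attached to that oxygen. On the right-hand side, C4 is a ring atom and carries the group there.

Right-hand side less left-hand side, taken between the reactant and the product, each at its lowest located minimum: that is either member's reaction energy; the level B3LYP-D3(BJ)/def2-SVP and electronic energy are common to the four reaction energies; reaction energies are ranked with their signs, the more negative being the lower, and not ranked at 1.0 kcal/mol or less apart; the four numbers rest on the structures optimised in the gas phase.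

The reaction energies in the gas phase are -20.5 kcal/mol (the 2-chlorophenyl member) and -19.0 kcal/mol (the phenoxy member); the 2-chlorophenyl member's reaction energy is the lower of the two, by 1.5 kcal/mol.

In a conductor-like polarizable continuum model of toluene the 2-chlorophenyl member shows a reaction energy of -20.0 kcal/mol, the phenoxy member one of -18.9 kcal/mol: a difference of 1.1 kcal/mol, and the 2-chlorophenyl member lies lower.

The difference, the phenoxy member's reaction energy less the 2-chlorophenyl member's, is what a formal exchange would cost or give: the phenoxy member's reaction forwards together with the 2-chlorophenyl member's backwards.

From the gas phase to the conductor-like model of toluene, +0.5 kcal/mol is the shift of the 2-chlorophenyl member's reaction energy and +0.1 kcal/mol that of the phenoxy member's; with its sign, the difference is +1.5 kcal/mol before and +1.1 kcal/mol after the change, 0.4 kcal/mol apart.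

The count for this class covers 108 pairs built from 88 reactions: one reaction energy shifts by 0.2 kcal/mol and a pair's difference by 0.1 kcal/mol (median sizes); in eight pairs out of ten the difference changes by 0.3 kcal/mol at most; 81 pairs can be ranked in the gas phase, and in the conductor-like model of toluene the ranking is unchanged in 77, reversed in none and lost, as too close, in 4; this pair is part of that count.

If a further pair from the class is to be judged, take the difference as it stands in the gas phase and use that value in the conductor-like model of toluene: eight pairs out of ten stay within 0.3 kcal/mol; of the 81 ranked pairs the ranking survives in 77; one reaction energy alone shifts by 0.2 kcal/mol in the median, at least double the 0.1 kcal/mol of a difference; the accuracy of the continuum model is not what these counts test.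

In this pair the difference changes by 0.4 kcal/mol, outside the rule's 0.3 kcal/mol; the ranking is the same both times: the 2-chlorophenyl member lies lower in the gas phase and in the conductor-like model of toluene.

How often such an estimate holds was counted on some computed cases of the class; for further cases it may hold less often.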